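What happens to the atoms in this step, and how high is its barrier?

Start from the drawing, `COC(OC)[C@@H:3]([CH2:9][CH:2]=[CH2:1])[CH:4]=[CH2:7]>>COC(OC)/[CH:3]=[CH:4]/[CH2:7][CH2:1][CH:2]=[CH2:9]`, and look at the groups on and next to the reacting atoms. The step drawn here, read from left to right, is a Cope rearrangement.

The reactant is an open chain holding two double bonds, C1-C2 and C4-C7, and C3 is the atom that joins the two arms. C3 carries one hydrogen and three carbon substituents, and it is a stereocentre as drawn. One substituent is a vinyl group, C4 with its methylene end C7. Another is an allyl group, attached through the methylene C9, then C2, with C1 as its methylene end. The remaining one is a carbon bearing two methoxy groups and one hydrogen; it stands beside C3 and takes no part in the bond changes. C1 and C7 each bear two hydrogens, C2 and C4 one each, and none of the six reacting atoms bears an oxygen.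

Now the changes. C1-C7 forms, joining the two methylene ends, and C9-C3 breaks. C1-C2 drops to a single bond and C4-C7 drops to a single bond, while C2-C9 rises to a double bond and C3-C4 rises to a double bond. At the saddle point of the calculation the reacting atoms form a ring of six atoms, C1, C2, C9, C3, C4 and C7, in a chair. New in the product are the link between two methylene groups, C1-C7, a methylene end at C9, and a double bond C3-C4, drawn trans, with the carbon bearing the methoxy groups on C3. The product has no stereocentre as drawn.

Electronic energies in the gas phase, barriers from the reactant at its lowest located minimum; both levels on geometries from B3LYP-D3(BJ)/def2-SVP. This step's barrier is 31.8 kcal/mol at B3LYP-D3(BJ)/def2-SVP and 31.6 kcal/mol at B3LYP-D3(BJ)/def2-TZVP: it moves by -0.2 kcal/mol. In its class, 506 steps computed alike, the same change comes to -0.3 kcal/mol in the median and to between -1.0 kcal/mol and +0.7 kcal/mol in eight of ten: this step lies inside that span. Between B3LYP-D3(BJ)/def2-SVP and B3LYP-D3(BJ)/def2-TZVP the class's median move is small, -0.3 kcal/mol: on a next step of this class computed alike it is the allowance that counts: 1.0 kcal/mol around the barrier at B3LYP-D3(BJ)/def2-SVP with the median added, as in eight of ten or more of these steps. Tried on this step: 31.5 kcal/mol expected, 31.6 kcal/mol found at B3LYP-D3(BJ)/def2-TZVP: off by 0.1 kcal/mol, inside the allowance.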